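`[CH:8]#[N+:6][CH2-:3].COC(OC)[CH:9]=[C:4](C)C>>COC(OC)[C@@H:9]1[CH:8]=[N:6][CH2:3][C:4]1(C)C`

`[CH:8]#[N+:6][CH2-:3].CN(C)C(=O)[CH:9]=[C:4](C)C>>CN(C)C(=O)[C@H:9]1[CH:8]=[N:6][CH2:3][C:4]1(C)C`

Each of the two reactions drawn here, read from left to right, is a 1,3-dipolar cycloaddition of a nitrile ylide to an alkene.

The single change between the two structures is the group on C9, one of the atoms that gains a bond. The dimethoxymethyl member has there a carbon bearing one hydrogen and two methoxy groups, which makes its alkene an acetal. The dimethylcarbamoyl member has there a carbonyl carbon bonded to a dimethylamino nitrogen, which makes its alkene a tertiary amide. All other atoms are common to the two drawings. The nitrile ylide is the same molecule in both reactions: a three-atom chain in which C8 carries one hydrogen and a triple bond to the positively charged N6, and N6 is bonded to the negatively charged methylene carbon C3. In the alkene partner, C9 is double-bonded to C4, C4 carries two methyl groups, and C9 carries one hydrogen beside the varied group. In each reaction two bonds form, C8-C9 and C3-C4, and none is drawn as breaking. C9-C4 drops to a single bond. Each product is a five-membered ring containing one nitrogen atom and one carbon-nitrogen double bond. In that ring, C8 is doubly bonded to N6.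

The geometries come from B3LYP-D3(BJ)/def2-SVP for both kinds of energy, the harmonic frequencies from the same level; a barrier means, for both members, the height above the separated molecules; the numbers compared are barriers at B3LYP-D3(BJ)/def2-SVP in the gas phase; a gap is called only where it is larger than 1.0 kcal/mol; 298.15 K and 1 atm, ideal gas, are the conditions of the free energies; at the saddle point the two molecules move as one: of two molecules' translation and rotation only one molecule's is left, and the free energy counts that loss where the electronic energy does not.

In electronic energy the barrier is 7.1 kcal/mol for the dimethoxymethyl member and 5.0 kcal/mol for the dimethylcarbamoyl member: the two lie 2.1 kcal/mol apart, and the dimethylcarbamoyl member has the lower barrier.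

In free energy one finds a barrier of 20.8 kcal/mol for the dimethoxymethyl member and of 19.1 kcal/mol for the dimethylcarbamoyl member; the gap is 1.7 kcal/mol, and the lower barrier is the dimethylcarbamoyl member's.

The barriers move by +13.7 kcal/mol for the dimethoxymethyl member and by +14.1 kcal/mol for the dimethylcarbamoyl member between electronic energy and free energy; the gap, the dimethylcarbamoyl member's barrier less the dimethoxymethyl member's, goes from -2.1 kcal/mol to -1.7 kcal/mol: a move of 0.4 kcal/mol.

Among 128 counted pairs that 130 reactions of the class form, a gap moves by 0.3 kcal/mol in the median where a barrier moves by 13.2 kcal/mol (sizes alone), and by 0.7 kcal/mol or less in eight pairs of ten; taken over the 94 pairs whose gap is called in electronic energy: the same order in free energy in 92, the other order in none, too close to call in 2; this pair is among those counted.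

If a further pair of this class is in question, the gap in electronic energy carries over to free energy as it is, within 0.7 kcal/mol in eight cases of ten; a barrier by itself moves by 13.2 kcal/mol in the median, at least twice as far as a gap (0.3 kcal/mol); none of these numbers says how accurate the harmonic treatment is.

This pair's own move of the gap, 0.4 kcal/mol, lies within the 0.7 kcal/mol that covers eight cases of ten; the dimethylcarbamoyl member has the lower barrier in electronic energy and in free energy alike: the order holds.

How often such an estimate holds was counted on some computed cases of the class; for further cases it may hold less often.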